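We have `O=[N+]([O-])c1ccc([C:1]([O:8][CH2:9][CH:7]=[CH2:2])=[CH2:5])cc1` on the board, and we begin with what sits where. C1 carries three things: the para-nitrophenyl ring, the methylene end C5 through a double bond, and O8. The nitro group stands on the ring position opposite C1. O8 is joined on its other side to C9, a methylene group. C9 is bonded to C7, and C7 is double-bonded to the terminal methylene C2. Reading along the chain C5, C1, O8, C9, C7, C2, we find six atoms, and the aryl ring on C1 is the one group on them besides hydrogen.

Now we draw what has to happen: `O=[N+]([O-])c1ccc([C:1]([O:8][CH2:9][CH:7]=[CH2:2])=[CH2:5])cc1>>O=[N+]([O-])c1ccc([C:1](=[O:8])[CH2:5][CH2:2][CH:7]=[CH2:9])cc1`. The two ends of the chain meet, and C5-C2 forms. O8-C9 breaks. C1-O8 rises to a double bond, and C9-C7 rises to a double bond. C5-C1 drops to a single bond, and C7-C2 drops to a single bond. We arrive at `[CH2:9]=[CH:7][CH2:2][CH2:5][C:1](=[O:8])c1ccc([N+](=O)[O-])cc1`, a ketone at C1 whose chain carries its double bond between C7 and C9.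

Up to here we have one reaction and no fork. The fork lies in how the reacting atoms arrange themselves. They form a ring of six atoms at the transition state, and two shapes of that ring give two paths, with the same bonds changing on each. On the chair path the six atoms lie at the saddle point roughly as in the chair form of cyclohexane, and on the boat path roughly as in its boat form.

What should the structures alone lead us to anticipate? The forecaster reasoned that a chair would keep the two partial pi systems staggered. It reasoned that a boat would suffer from eclipsing between C1 and C7. The forecaster argued that an unsubstituted allyl part would offer nothing to favour a boat. The forecaster judged that the aryl group on C1 would not differentiate the two geometries much. The forecaster expected that the chair preference of the parent system would dominate. The forecaster thought that the chair path would have the lower barrier, and it guessed a definite gap between the two.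

Unless something else is named, barriers are counted from the reactant at its lowest located minimum and given in electronic energy, in the gas phase, at ωB97M-V/def2-TZVP//B3LYP-D3(BJ)/def2-SVP. On the order of the two paths, the blind forecast that the chair path would have the lower barrier holds: the barrier in electronic energy above the reactant at its lowest located minimum at ωB97M-V/def2-TZVP//B3LYP-D3(BJ)/def2-SVP in the gas phase on the chair path, 29.4 kcal/mol, is lower than that on the boat path, 33.9 kcal/mol. The blind forecast of 5.0 kcal/mol for the gap by which the chair path would lie below the other, both barriers taken in electronic energy above the reactant at its lowest located minimum at ωB97M-V/def2-TZVP//B3LYP-D3(BJ)/def2-SVP in the gas phase, came out 0.5 kcal/mol too large, which counts as a hit. The chair path is favoured over the boat path, of the paths computed: the barrier in electronic energy above the reactant at its lowest located minimum at ωB97M-V/def2-TZVP//B3LYP-D3(BJ)/def2-SVP in the gas phase of the chair path lies 4.5 kcal/mol below that of the boat path.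

Both paths join one reactant to one product, and the reaction energy in electronic energy between the reactant and the product, each at its lowest located minimum at ωB97M-V/def2-TZVP//B3LYP-D3(BJ)/def2-SVP in the gas phase on the boat path, -19.7 kcal/mol, and that on the chair path, -19.7 kcal/mol, are about the same.

We turn to the saddle points themselves, and we fix our terms: by bond order is meant the Wiberg bond order in the IAO basis, by charge the IAO charge, at B3LYP-D3(BJ)/def2-SVP. As for where they stand on the way from reactant to product, the transition state is central in both paths. Next we ask about the bonds and the atoms of the ring: the two paths are about the same in the mean share of their change in bond order that the two forming and breaking bonds have made, the charge on O8, the charge on C9 and the charge on C2, all at the transition state.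

We spend the rest of the board on what differs. How evenly do the bonds change on each path? The synchronicity at the chair transition state, 0.82, is larger than that at the boat transition state, 0.70. For the boat alone we can go one step on: at the boat transition state, O8-C9 is further along than C5-C2. C5 gives us a charge to compare: the calculation shows C5 with a charge of -0.30 e at the chair transition state and C5 with a charge of -0.32 e at the boat transition state.

We end on a second pair of barriers: the barrier in electronic energy above the reactant at its lowest located minimum at B3LYP-D3(BJ)/def2-SVP in the gas phase on the boat path, 27.9 kcal/mol, is higher than that on the chair path, 24.2 kcal/mol.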